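`C[C@:3]12[N:6]=[N:2][C@H:4]([N:10]=[N:9]1)[C:5](C)=[C:7]2CO`

C3-N9 and N10-C4 are the two bonds that have to break in `C[C@:3]12[N:6]=[N:2][C@H:4]([N:10]=[N:9]1)[C:5](C)=[C:7]2CO>>C[c:3]1[n:6][n:2][cH:4][c:5](C)[c:7]1CO.[N:10]#[N:9]`. The step drawn here, read from left to right, is a retro-Diels-Alder loss of dinitrogen from the bicyclic adduct of an azine and an alkyne. The reactant is a cage with two bridgehead carbons, C3 and C4, joined by three bridges of two atoms each. One bridge is the N2-N6 double bond, with N6 on C3 and N2 on C4. Another is the N9-N10 double bond, with N9 on C3 and N10 on C4. The remaining bridge is the C7-C5 double bond, with C7 on C3 and C5 on C4. C3 carries a methyl group and C4 a hydrogen. On the carbon bridge, C5 carries a methyl group and C7 a hydroxymethyl group. The two breaking bonds are the ones that tie the N9-N10 bridge to the cage. That bridge leaves as dinitrogen, with N9-N10 now a triple bond. The new ring in the other product is a pyridazine ring, made up of C3, N6, N2, C4, C5 and C7. C3 and C4, bridgeheads in the reactant, are now ring carbons with three neighbours each, C3 bearing the methyl group and C4 the hydrogen. Counted from the reactant at its lowest located minimum: electronic energies, gas phase, geometries from B3LYP-D3(BJ)/def2-SVP throughout. From B3LYP-D3(BJ)/def2-SVP to ωB97M-V/def2-TZVP this step's barrier goes from 3.1 kcal/mol to 3.9 kcal/mol: by +0.8 kcal/mol. Computed alike, 54 steps of its class show a median move of +0.9 kcal/mol; eight of ten moves range from +0.7 kcal/mol to +1.1 kcal/mol: this step lies inside that span. Take the barrier at B3LYP-D3(BJ)/def2-SVP of a next step computed alike and add the median of its class; the barrier at ωB97M-V/def2-TZVP should lie within 0.2 kcal/mol of that: eight of ten or more of the counted steps lay inside. Taken as it is, this step's barrier at B3LYP-D3(BJ)/def2-SVP misses the one at ωB97M-V/def2-TZVP by 0.8 kcal/mol; with the median added it reads 4.0 kcal/mol and misses by 0.1 kcal/mol: within the allowance. This step is one of the 54 steps counted.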